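On seeing `O=[C:3]1[CH2:5][C@:9](c2ccc(Br)cc2)(C(F)(F)F)[O:8]1>>O=[C:3]=[O:8].FC(F)(F)[C:9](c1ccc(Br)cc1)=[CH2:5]`, the forecaster thought of a small lactone ring coming apart into two molecules.

As drawn, from left to right, this step is a loss of carbon dioxide from a beta-lactone ([2+2] cycloreversion to an alkene).

A quick read of the drawing for my own later use. The ring has four atoms: C3, C5, C9 and O8. C3 is the carbonyl carbon, C5 is a methylene end, and C9 carries an aryl ring with a bromine on it and a trifluoromethyl group. C5-C3 and C9-O8 break. C5-C9 rises to a double bond, and O8-C3 rises to a double bond. The exocyclic oxygen on C3 stays there and ends up as the second oxygen of the carbon dioxide. The two fragments leave as separate molecules: carbon dioxide from C3 and its two oxygens, and the alkene from C5, C9 and the groups on C9.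

The forecaster reasoned that the small ring and the two new multiple bonds would supply the driving force. It thought the orbital pathway unfavourable, so it expected a barrier in any case. The substituents on C9 should decide how uneven the bond breaking would be. The aryl ring should stabilize positive charge at C9 as the carbon-oxygen bond stretches, so C9-O8 should lead. The trifluoromethyl group should oppose this through its electron withdrawal, so the charge separation should stay limited and C5-C3 should stay close behind. O8 should carry negative character that the adjacent carbonyl would stabilize. The forecaster pictured C9-O8 clearly longer than C5-C3 at the transition state, with both stretched past their normal lengths and neither severed. For the barrier, the forecaster thought the aryl group would lower it somewhat, while the trifluoromethyl group would raise it back a little. The forecaster judged the transition state to be neither especially product-like nor reactant-like, so it expected a central one.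

Now the calculation, bond lengths first. The reactant ring has a C5-C3 distance of 1.53 Å at the reactant end of the path and a C9-O8 distance of 1.46 Å. The optimised saddle point has a C5-C3 distance of 1.77 Å at the transition state. The forecast of 1.95 Å for C5-C3 is 0.18 Å longer than the calculated value. Over to the carbon-oxygen bond, which comes out with a C9-O8 distance of 2.17 Å. The forecast of 2.15 Å for C9-O8 is 0.02 Å shorter than the calculated value and counts as a hit.

Energies next. Barriers are counted from the minimum at the reactant end of the path; unless something else is named they are given in electronic energy, in the gas phase, at ωB97X-D/def2-TZVP//B3LYP-D3(BJ)/def2-SVP. For the step from end to end there is a -14.1 kcal/mol reaction energy in electronic energy between the minima at the two ends of the path at ωB97X-D/def2-TZVP//B3LYP-D3(BJ)/def2-SVP in the gas phase. The climb to the saddle point comes out as a 44.5 kcal/mol barrier in electronic energy above the minimum at the reactant end of the path at ωB97X-D/def2-TZVP//B3LYP-D3(BJ)/def2-SVP in the gas phase. The blind forecast of 36.0 kcal/mol for the barrier in electronic energy above the minimum at the reactant end of the path at ωB97X-D/def2-TZVP//B3LYP-D3(BJ)/def2-SVP in the gas phase lies 8.5 kcal/mol under the calculated value.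

Then the look of the saddle point. The path runs in one stage. The bond orders are of Wiberg's kind, in the IAO basis and the charges are IAO charges, at B3LYP-D3(BJ)/def2-SVP. The ring oxygen O8 carries -0.36 e on O8 at the reactant end of the path, then -0.52 e on O8 at the transition state. On the carbon at the other end of that bond, the calculation has 0.18 e on C9 at the reactant end of the path, then 0.16 e on C9 at the transition state. The two breaking bonds come in with a bond order of 0.58 for C5-C3 and a bond order of 0.18 for C9-O8. The two remaining ring bonds have a bond order of 1.24 for C5-C9 and a bond order of 1.47 for O8-C3. The bond order of C9-O8 at the transition state, 0.18, is smaller than that of C5-C3, 0.58. C5-C3 has made 39% of its change in bond order at the transition state, while C9-O8 has made 80% of its change in bond order. Along the path C5-C3 lags behind C9-O8. The lag at the transition state is larger than in the forecast, which had C5-C3 staying close behind. The step has a synchronicity of 0.66 at the transition state. On average the two breaking bonds stand at 60% of their change in bond order at the transition state. The blind forecast that the transition state would be central holds: the transition state is central.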